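Question: for the step below, which number is "the barrier", and how does its value depend on the kind of energy quoted?

In `C=C/C=C/[c:1]1o[cH:2][cH:7][cH:5]1.O=C1C=CC(=O)[CH:3]=[C:8]1Br>>C=C/C=C/[C@:1]12O[C@H:2]([CH:7]=[CH:5]1)[C@@:8]1(Br)C(=O)C=CC(=O)[C@@H:3]21`, C1 of the five-membered ring carries the butadienyl chain and is bonded to the ring oxygen, and C2, on the other side of that oxygen, carries a hydrogen. In the six-membered ring of the partner, C8 bears the bromine and stands next to one carbonyl carbon, while C3 bears a hydrogen and stands next to the other carbonyl carbon.

The step drawn here, read from left to right, is a Diels-Alder reaction.

Two bonds form, C1-C3 and C2-C8. C3-C8 drops to a single bond, as do C1-C5 and C7-C2, and C5-C7 rises to a double bond. In the transition state the reacting atoms form a ring of six atoms, and its shape is exo.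

How high does this saddle point lie, and how far does that height move from one kind of energy to the next?

For what comes, energies are given in electronic energy at ωB97M-V/def2-TZVP//B3LYP-D3(BJ)/def2-SVP in the gas phase and a barrier is counted from the separated molecules, unless something else is named. The calculation places the saddle point at a 17.5 kcal/mol barrier above the separated molecules, in electronic energy at ωB97M-V/def2-TZVP//B3LYP-D3(BJ)/def2-SVP in the gas phase.

With zero-point energy the saddle point stands at an 18.1 kcal/mol barrier above the separated molecules, in electronic energy with zero-point energy at ωB97M-V/def2-TZVP//B3LYP-D3(BJ)/def2-SVP in the gas phase. For that move, going from electronic energy to electronic energy with zero-point energy at B3LYP-D3(BJ)/def2-SVP in the gas phase moves the barrier, counted from the separated molecules, by 0.6 kcal/mol: the two values count as about the same.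

Enthalpy is the next kind, with a 17.8 kcal/mol barrier above the separated molecules, in enthalpy at ωB97M-V/def2-TZVP//B3LYP-D3(BJ)/def2-SVP in the gas phase. On this move, going from electronic energy to enthalpy at B3LYP-D3(BJ)/def2-SVP in the gas phase moves the barrier, counted from the separated molecules, by 0.3 kcal/mol: the two values count as about the same.

The free energy of activation is the Gibbs free energy of the saddle point, with its vibrational, rotational and translational contributions at a given temperature and standard state, minus that of the starting molecules.

The calculation then arrives at a 32.0 kcal/mol barrier above the separated molecules, in free energy (harmonic, 1 atm) at ωB97M-V/def2-TZVP//B3LYP-D3(BJ)/def2-SVP in the gas phase. For this kind, going from electronic energy to free energy (harmonic, 1 atm) at B3LYP-D3(BJ)/def2-SVP in the gas phase raises the barrier, counted from the separated molecules, by 14.5 kcal/mol.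

The treatment of low modes is the next setting, and with it the saddle point stands at a 33.0 kcal/mol barrier above the separated molecules, in free energy (low modes after Grimme, 1 atm) at ωB97M-V/def2-TZVP//B3LYP-D3(BJ)/def2-SVP in the gas phase. On that move, going from electronic energy to free energy (low modes after Grimme, 1 atm) at B3LYP-D3(BJ)/def2-SVP in the gas phase raises the barrier, counted from the separated molecules, by 15.5 kcal/mol.

The remaining setting is the standard state, which gives a 30.1 kcal/mol barrier above the separated molecules, in free energy (harmonic, 1 M) at ωB97M-V/def2-TZVP//B3LYP-D3(BJ)/def2-SVP in the gas phase. Beside it stands a 31.1 kcal/mol barrier above the separated molecules, in free energy (low modes after Grimme, 1 M) at ωB97M-V/def2-TZVP//B3LYP-D3(BJ)/def2-SVP in the gas phase.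

Where does the step lead? The step has a 0.9 kcal/mol reaction energy between the minima at the two ends of the path, in electronic energy at ωB97M-V/def2-TZVP//B3LYP-D3(BJ)/def2-SVP in the gas phase. It also has an 11.2 kcal/mol reaction energy between the minima at the two ends of the path, in electronic energy at B3LYP-D3(BJ)/def2-SVP in the gas phase.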